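The bonds to be made in `[cH:5]1[cH:9][n:2][n:7][cH:11][n:4]1.O=C(c1ccco1)[CH:3]=[CH2:6]>>O=C(c1ccco1)[C@@H:3]1[C@H:11]2[N:7]=[N:2][C@H:9]([CH:5]=[N:4]2)[CH2:6]1` are C9-C6 and C11-C3; two bonds form and none breaks outright. Every other change at the reacting atoms is one of bond order. The six ring atoms of the triazine `[cH:5]1[cH:9][n:2][n:7][cH:11][n:4]1` run C5, C9, N2, N7, C11, N4 and back to C5. C9 and C11 stand opposite each other in that ring, with N2 and N7 between them on one side and C5 and N4 between them on the other. Each of C9 and C11 carries one hydrogen. The other reactant, `[CH2:6]=[CH:3]C(=O)c1ccco1`, is a vinyl ketone with a furan ring on the carbonyl carbon: C3 is the vinyl carbon attached to the carbonyl group, and C6 is the terminal methylene end. The product `O=C(c1ccco1)[C@H:3]1[CH2:6][C@H:9]2[CH:5]=[N:4][C@@H:11]1[N:7]=[N:2]2` joins C6 to C9 and C3 to C11. C9 and C11 become the bridgeheads of a bicyclic frame, linked by three two-atom bridges: N2 and N7 in one, C5 and N4 in another, C6 and C3 in the third. C6-C3 drops to a single bond. C9-N2, N7-C11, C5-C9 and C11-N4 drop to a single bond as well. N2-N7 rises to a double bond, and C5-N4 rises to a double bond. N2 and N7 both stay in the product, and the furan ketone stays on C3. C3, C9 and C11 are stereocentres as drawn. How high is the barrier to making these two bonds?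

Energies are electronic, at B3LYP-D3(BJ)/def2-SVP; the barrier is counted from the complex of the two partners; each number in a solvent rests on single points at the gas-phase geometries and is set against the gas phase; 0.5 kcal/mol or less counts as about the same. The calculation finds a barrier of 19.8 kcal/mol in the gas phase for this step. The conductor-like model lowers the barrier by 0.6 kcal/mol in acetonitrile and lowers it by 0.3 kcal/mol in toluene: the second counts as about the same as in the gas phase. SMD leaves the barrier unchanged to the tenth of a kcal/mol in acetonitrile and raises it by 0.7 kcal/mol in toluene: the first counts as about the same as in the gas phase. For toluene SMD leaves the barrier 1.0 kcal/mol above the conductor-like model's, the larger of the two gaps between the models. By charge is meant the IAO charge. The labelled atoms are the six ring atoms of the triazine, C5, C9, N2, N7, C11 and N4, and the two vinyl carbons, C3 and C6; at them C9-C6 and C11-C3 form, C6-C3, C9-N2, N7-C11, C5-C9 and C11-N4 drop to a single bond, and N2-N7 and C5-N4 rise to a double bond. At the transition state the labelled atoms bear about as much charge, signs aside, as at the reactant end of the path. Take 100 steps computed alike whose labelled atoms bear about as much charge, signs aside, at the transition state: acetonitrile in the conductor-like model lowers the barrier in 51 of them, leaves it about the same in 33 and raises it in 16; this step is among the 51 with the lower barrier; in SMD acetonitrile leaves this step's barrier about the same.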